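`C/[CH:4]=[N+:5](/N)[CH2-:7].C[CH3:6]`

What sits at the reacting atoms, as drawn: a methyl group on C4, an amino group and a methylene end on N5, and a methyl group on C6. The reaction: `C/[CH:4]=[N+:5](/N)[CH2-:7].C[CH3:6]>>C[CH2:4][N:5](N)[CH2:7][CH2:6]C`. A class here gathers steps in which the same bonds change; in this step a carbon-carbon bond forms, a carbon-hydrogen bond forms, a carbon-hydrogen bond breaks and a carbon-nitrogen double bond becomes a single bond; its fellow members are steps that start from two molecules, from a public data set, recomputed here. Membership goes by the changing bonds and by which of them share an atom, not by what else the molecules bear; the largest member has 10 non-hydrogen atoms. In `[CH2-:7]/[N+:5](N)=[CH:4]\C`, N5 bears a formal positive charge and C7 a formal negative one; C4 is joined to N5 by a double bond and holds one hydrogen, while C7 is joined to N5 by a single bond and holds two. The other molecule, `C[CH3:6]`, is ethane, and H6 is one of the three hydrogens on C6. C7-C6 forms, joining the two molecules carbon to carbon. C6-H6 breaks and C4-H6 forms, which carries H6 from the ethane carbon over to C4. C4-N5 drops to a single bond. At the saddle point the reacting atoms form a ring of five atoms: C4, N5, C7, C6 and H6. The product `C[CH2:6][CH2:7][N:5](N)[CH2:4]C` is a neutral hydrazine with no formal charges: N5 bears an ethyl group, whose methylene carbon C4 now holds the former H6, and a propyl group, whose chain runs from N5 through the new bond C7-C6. Both barriers are electronic energies in the gas phase, counted from the separated molecules, on geometries from B3LYP-D3(BJ)/def2-SVP. At M06-2X/def2-TZVP this step's barrier is 40.4 kcal/mol, at ωB97M-V/def2-TZVP 39.4 kcal/mol: a move by -1.0 kcal/mol. For that change the class's median is -1.2 kcal/mol over 78 steps computed alike; eight of ten lie between -1.8 kcal/mol and -0.5 kcal/mol; this step lies inside that span. To estimate the barrier at ωB97M-V/def2-TZVP of a next step computed alike, take its barrier at M06-2X/def2-TZVP, add the median of the class and keep 0.7 kcal/mol as allowance; eight of ten or more of the counted steps lay inside. Taken as it is, this step's barrier at M06-2X/def2-TZVP misses the one at ωB97M-V/def2-TZVP by 1.0 kcal/mol; with the median added the sum reads 39.2 kcal/mol and misses by 0.2 kcal/mol: within the allowance. This step is itself among the 78 steps counted.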